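Look first at what sits on the atoms that will react. The ring of `COC(=O)[c:11]1[n:9][n:5][cH:4][n:3][n:8]1` has six members, four of them nitrogen. C11 carries the methyl ester group and has N9 and N8 as its ring neighbours. C4, across the ring from it, carries a hydrogen and has N5 and N3 as its neighbours. In `[CH:10]#[C:1]Br` you have two carbons joined by a triple bond: C1 carries the bromine, C10 carries a hydrogen.

Here is the step as drawn: `COC(=O)[c:11]1[n:9][n:5][cH:4][n:3][n:8]1.Br[C:1]#[CH:10]>>COC(=O)[C@:11]12[N:9]=[N:5][C@H:4]([N:3]=[N:8]1)[C:1](Br)=[CH:10]2`. The step drawn here, read from left to right, is a Diels-Alder reaction of an azine with an alkyne.

Now read the two sides against each other, as you would on the board. Two bonds form, C11-C10 and C4-C1. So the carbon with the ester group is tied to the carbon with the hydrogen, and the ring carbon with the hydrogen is tied to the carbon with the bromine. Count the atoms and you will see that nothing leaves: everything on the left stands on the right. In the drawing, C11-N9, C11-N8, N5-C4 and N3-C4 drop to single bonds. N9-N5 and N8-N3 rise to double bonds, and C10-C1 drops to a double bond. C11 and C4 become the bridgeheads of a bicycle with three bridges: N9 and N5, N8 and N3, C10 and C1. The ester group stays on C11, and the bromine stays on C1.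

Before you walk the path, two conventions. For the numbers, what follows is electronic energy at B3LYP-D3(BJ)/def2-SVP in the gas phase, with each barrier counted from the complex of the two partners, wherever nothing else is named. As for the bonds, by bond order is meant the Wiberg bond order in the IAO basis.

Now look at C11 and C10, and at C4 and C1: 4% of the way along the stretch of the path in which the bonds change, the electronic energy at B3LYP-D3(BJ)/def2-SVP in the gas phase lies 10.6 kcal/mol above the complex of the two partners; C11-C10 measures 2.51 Å (bond order 0.07), C4-C1 measures 2.67 Å (0.06).

How high is the climb? The calculation finds a barrier that comes to 19.0 kcal/mol in electronic energy above the complex of the two partners at B3LYP-D3(BJ)/def2-SVP in the gas phase. Beside it stands the computed value a barrier that comes to 21.5 kcal/mol in electronic energy above the complex of the two partners at ωB97M-V/def2-TZVP//B3LYP-D3(BJ)/def2-SVP in the gas phase.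

Where does the transition state lie? The transition state is reached at 40% of the stretch of the path in which the bonds change.

And how far have the forming bonds come there? The two forming bonds have made 29% of their change in bond order at the transition state, on average: by that measure (under 40% early, over 60% late) it is early; where it lies on the way, in per cent of the stretch, is another measure.

Do C11-C10 and C4-C1 change together, or one after the other? Along the path C11-C10 and C4-C1 change together. C11-C10 has made half of its change by 55% of the stretch of the path in which the bonds change, and C4-C1 has made half of its change by 56% of that stretch. The path runs in one stage.

Look again at C11 and C10, and at C4 and C1: 75% of the way along the stretch of the path in which the bonds change, the electronic energy at B3LYP-D3(BJ)/def2-SVP in the gas phase lies 5.8 kcal/mol below the complex of the two partners; C11-C10 measures 1.81 Å (bond order 0.78), C4-C1 measures 1.83 Å (0.77).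

The point at 75% of that stretch is not the path's end: its energy stands 36.1 kcal/mol above the minimum at the product end of the path. The computed step has a reaction energy of -41.9 kcal/mol in electronic energy between the minima at the two ends of the path at B3LYP-D3(BJ)/def2-SVP in the gas phase.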